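The ring in which the bonds change has five atoms at the saddle point of this step, `C[N:6]=[N+:1]=[N-:3].C[C:8]#[C:4]c1ccc(F)cc1>>C[n:6]1[n:1][n:3][c:8](C)[c:4]1-c1ccc(F)cc1`: N6, N1 and N3 from the azide chain, with C4 and C8 from the triple bond. The step drawn here, read from left to right, is a 1,3-dipolar cycloaddition of an azide to an alkyne. Now the labels, as a synthetic chemist reads them. N6 carries the methyl group and N3 is the bare end of the azide chain. C4 carries the fluorophenyl ring and C8 carries a methyl group. Two bonds form, N6-C4 and N3-C8. C4-C8 is drawn triple on the left and as a ring bond on the right. In the product `C[c:8]1[n:3][n:1][n:6](C)[c:4]1-c1ccc(F)cc1`, the methyl group on N6 and the fluorophenyl ring on C4 stand on neighbouring ring atoms.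

The saddle point and the minima on both sides were optimised at B3LYP-D3(BJ)/def2-SVP. How high is the barrier to that saddle point? What reaction energy comes with it? And what does each figure become when other levels are applied to these structures? A barrier is always a barrier at some level, so I want to see each one named. Energies are given in electronic energy at B3LYP-D3(BJ)/def2-SVP in the gas phase and a barrier is counted from the separated molecules, unless something else is named.

On the geometry's own level, the climb comes out as a 15.0 kcal/mol barrier in electronic energy above the separated molecules at B3LYP-D3(BJ)/def2-SVP in the gas phase. The whole step has a reaction energy that comes to -71.8 kcal/mol in electronic energy between the separate, relaxed molecules of the two sides at B3LYP-D3(BJ)/def2-SVP in the gas phase.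

Now keep the functional and change the basis set, with a single point on each structure. This calculation puts the step at an 18.8 kcal/mol barrier in electronic energy above the separated molecules at B3LYP-D3(BJ)/def2-TZVP//B3LYP-D3(BJ)/def2-SVP in the gas phase. From B3LYP-D3(BJ)/def2-SVP to B3LYP-D3(BJ)/def2-TZVP//B3LYP-D3(BJ)/def2-SVP the barrier, counted from the separated molecules, rises by 3.8 kcal/mol; both barriers are in electronic energy in the gas phase. For the two sides of the reaction there is a reaction energy that comes to -64.1 kcal/mol in electronic energy between the separate, relaxed molecules of the two sides at B3LYP-D3(BJ)/def2-TZVP//B3LYP-D3(BJ)/def2-SVP in the gas phase.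

Next, both the functional and the basis set change, again as single points. Here the step shows an 18.8 kcal/mol barrier in electronic energy above the separated molecules at M06-2X/6-31G(d)//B3LYP-D3(BJ)/def2-SVP in the gas phase. The two sides of the reaction stand at a reaction energy that comes to -77.4 kcal/mol in electronic energy between the separate, relaxed molecules of the two sides at M06-2X/6-31G(d)//B3LYP-D3(BJ)/def2-SVP in the gas phase. From B3LYP-D3(BJ)/def2-SVP to M06-2X/6-31G(d)//B3LYP-D3(BJ)/def2-SVP the barrier, counted from the separated molecules, rises by 3.8 kcal/mol; both barriers are in electronic energy in the gas phase.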